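Let us start from the ring of five atoms that the reacting atoms form at the saddle point, and put the step on the board as drawn: `C/[N+:1]([O-:8])=[CH:3]/C1CC1.COC[C:5]#[CH:7]>>COC[C:5]1=[CH:7][C@H:3](C2CC2)[N:1](C)[O:8]1`. As drawn, from left to right, this step is a 1,3-dipolar cycloaddition of a nitrone to an alkyne. Going round that ring we meet C3, N1, O8, C5 and C7. On the left, N1 carries the methyl group and the positive charge, O8 carries the negative charge, and C3 carries the cyclopropyl group and one hydrogen. In the other molecule, C7 is the terminal carbon with its hydrogen, and C5 carries the methoxymethyl group. Reading the two sides against each other, C3-C7 forms and O8-C5 forms. C3-N1 drops to a single bond, and C7-C5 drops to a double bond.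

We locate the saddle point and the minima on both sides at B3LYP-D3(BJ)/def2-SVP, and every other level we use is a single point on those geometries. Three questions stand open for us. How high is the saddle point above the two separate molecules? How large is the difference from level to level on these same structures? And how much energy does the step release from one side to the other? Unless something else is named, barriers are counted from the separated molecules and given in electronic energy, in the gas phase, at B3LYP-D3(BJ)/def2-SVP.

At the top of our column we write a barrier of 6.7 kcal/mol at B3LYP-D3(BJ)/def2-SVP in the gas phase, in electronic energy, above the separated molecules. Beside it goes a barrier of 14.0 kcal/mol at B3LYP/def2-SVP//B3LYP-D3(BJ)/def2-SVP in the gas phase, in electronic energy, above the separated molecules. The next functional on our list comes with two basis sets. With the first we write a barrier of 11.2 kcal/mol at M06-2X/6-311+G(d,p)//B3LYP-D3(BJ)/def2-SVP in the gas phase, in electronic energy, above the separated molecules. With the second we write a barrier of 13.1 kcal/mol at M06-2X/def2-TZVP//B3LYP-D3(BJ)/def2-SVP in the gas phase, in electronic energy, above the separated molecules. The last functional also comes with two basis sets, taken in the same order. Its first entry is a barrier of 12.5 kcal/mol at ωB97X-D/6-311+G(d,p)//B3LYP-D3(BJ)/def2-SVP in the gas phase, in electronic energy, above the separated molecules. Its second entry is a barrier of 14.0 kcal/mol at ωB97X-D/def2-TZVP//B3LYP-D3(BJ)/def2-SVP in the gas phase, in electronic energy, above the separated molecules.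

Now the other end of the path, the product drawn on the right, with the new ring of C3, C7, C5, O8 and N1 closed. A fresh column opens with a -50.1 kcal/mol reaction energy at B3LYP-D3(BJ)/def2-SVP in the gas phase, in electronic energy, between the separate, relaxed molecules of the two sides. Its second line holds a -42.1 kcal/mol reaction energy at B3LYP/def2-SVP//B3LYP-D3(BJ)/def2-SVP in the gas phase, in electronic energy, between the separate, relaxed molecules of the two sides. The next functional contributes a -48.7 kcal/mol reaction energy at M06-2X/6-311+G(d,p)//B3LYP-D3(BJ)/def2-SVP in the gas phase, in electronic energy, between the separate, relaxed molecules of the two sides with its first basis set. With its second basis set the entry is a -47.1 kcal/mol reaction energy at M06-2X/def2-TZVP//B3LYP-D3(BJ)/def2-SVP in the gas phase, in electronic energy, between the separate, relaxed molecules of the two sides. The last functional has a -48.3 kcal/mol reaction energy at ωB97X-D/6-311+G(d,p)//B3LYP-D3(BJ)/def2-SVP in the gas phase, in electronic energy, between the separate, relaxed molecules of the two sides with its first basis set. Its second basis set brings a -47.6 kcal/mol reaction energy at ωB97X-D/def2-TZVP//B3LYP-D3(BJ)/def2-SVP in the gas phase, in electronic energy, between the separate, relaxed molecules of the two sides.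

Back to the barriers, and to the shifts against the level of the geometry. We begin with the dispersion term: at B3LYP-D3(BJ)/def2-SVP, in electronic energy, the D3(BJ) dispersion term lowers the barrier, counted from the separated molecules, by 7.3 kcal/mol. Keeping the order of our column, from B3LYP-D3(BJ)/def2-SVP to M06-2X/6-311+G(d,p)//B3LYP-D3(BJ)/def2-SVP the barrier, counted from the separated molecules, rises by 4.5 kcal/mol; both barriers are in electronic energy in the gas phase. Going on to the second basis set, from B3LYP-D3(BJ)/def2-SVP to M06-2X/def2-TZVP//B3LYP-D3(BJ)/def2-SVP the barrier, counted from the separated molecules, rises by 6.4 kcal/mol; both barriers are in electronic energy in the gas phase. Now the last functional on our list, where from B3LYP-D3(BJ)/def2-SVP to ωB97X-D/6-311+G(d,p)//B3LYP-D3(BJ)/def2-SVP the barrier, counted from the separated molecules, rises by 5.8 kcal/mol; both barriers are in electronic energy in the gas phase. With its second basis set, from B3LYP-D3(BJ)/def2-SVP to ωB97X-D/def2-TZVP//B3LYP-D3(BJ)/def2-SVP the barrier, counted from the separated molecules, rises by 7.3 kcal/mol; both barriers are in electronic energy in the gas phase.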